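`F[C:3]([CH:6]=[CH2:2])=[CH2:1].C/[N:7]=[CH:9]/c1ccncc1`

The question is how the group on C9 of the imine changes the barrier of its ring closure with a fluorinated diene, and which other quantity changes along with it. In the 4-pyridyl member, drawn as `F[C:3]([CH:6]=[CH2:2])=[CH2:1].C/[N:7]=[CH:9]/c1ccncc1>>C[N:7]1[CH2:1][C:3](F)=[CH:6][CH2:2][C@H:9]1c1ccncc1`, the diene `[CH2:2]=[CH:6][C:3](=[CH2:1])F` carries fluorine on C3, next to the methylene end C1, and the other methylene end is C2. The imine `C/[N:7]=[CH:9]/c1ccncc1` has a methyl group on N7, with the varied group and one hydrogen on C9. Two bonds form, C2-C9 and C1-N7, and a ring of six atoms closes. C9-N7 drops to a single bond, C3-C1 and C2-C6 drop to single bonds, and C6-C3 rises to a double bond. The varied group sits directly on C9, one of the two imine atoms that take up a new bond.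

The ethyl member has `CC/[CH:9]=[N:7]/C`, the cyclopropyl member `C/[N:7]=[CH:9]/C1CC1` and the 1,3-dioxolan-2-yl member `C/[N:7]=[CH:9]/C1OCCO1`. As drawn, the groups fall into three kinds. Ethyl and cyclopropyl join C9 through a saturated carbon and contain carbon and hydrogen alone. The 1,3-dioxolan-2-yl group also joins through a saturated carbon, but that carbon bears two oxygens. The 4-pyridyl group joins through a ring carbon with a double bond, and its ring holds a nitrogen opposite that carbon.

From these structures the forecaster reasoned that the barrier would fall when the group on C9 pulled electron density out of the carbon-nitrogen double bond and would rise when it pushed density in. It expected the 4-pyridyl group to give the lowest barrier, since conjugation with C9 should lower the acceptor orbital of the imine. The 1,3-dioxolan-2-yl group should come second, since its two oxygens should withdraw inductively. Ethyl should sit third as a plain alkyl group with no special effect. Cyclopropyl should stand highest, since its ring would donate into the neighbouring double bond more strongly than an ordinary chain.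

Numbers now enter, and for them unless the sentence names something else, read every energy as electronic energy at ωB97M-V/def2-TZVP on geometries from B3LYP-D3(BJ)/def2-SVP in the gas phase and every barrier as measured from the separated molecules. Each member's transition state is the endo one; the exo paths are not compared here. The blind forecast that the barriers would rise in the order the 4-pyridyl member, the 1,3-dioxolan-2-yl member, the ethyl member and the cyclopropyl member holds as far as the calculation tells them apart: in rising order of the barrier in electronic energy above the separated molecules at ωB97M-V/def2-TZVP//B3LYP-D3(BJ)/def2-SVP in the gas phase: the 1,3-dioxolan-2-yl member, 27.8 kcal/mol, and the 4-pyridyl member, 28.3 kcal/mol, about the same; the ethyl member, 30.4 kcal/mol, and the cyclopropyl member, 31.2 kcal/mol, about the same. Across the four members the calculation finds a range of 3.4 kcal/mol between the lowest and the highest value of the barrier in electronic energy above the separated molecules at ωB97M-V/def2-TZVP//B3LYP-D3(BJ)/def2-SVP in the gas phase in the series.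

Next come the reaction energies. In rising order of the reaction energy in electronic energy between the separate, relaxed molecules of the two sides at ωB97M-V/def2-TZVP//B3LYP-D3(BJ)/def2-SVP in the gas phase: the 1,3-dioxolan-2-yl member, -34.8 kcal/mol; the cyclopropyl member, -32.1 kcal/mol, and the 4-pyridyl member, -32.0 kcal/mol, and the ethyl member, -31.7 kcal/mol, about the same.

Now the geometry of the transition state, taking C2-C9. In rising order of the length of C2-C9 at the transition state: the 1,3-dioxolan-2-yl member, 2.12 Å; the ethyl member, 2.17 Å, and the cyclopropyl member, 2.20 Å, about the same; the 4-pyridyl member, 2.26 Å. Does the C2-C9 distance go along with the barrier? Among the four members, in two of the four pairs that differ in both, the lower barrier in electronic energy above the separated molecules at ωB97M-V/def2-TZVP//B3LYP-D3(BJ)/def2-SVP in the gas phase goes with the shorter C2-C9 distance at the transition state, in the other two with the longer: the two do not go one way together. Now the other forming bond, C1-N7. In rising order of the length of C1-N7 at the transition state: the 4-pyridyl member, 1.98 Å; the cyclopropyl member, 2.02 Å; the ethyl member, 2.08 Å; the 1,3-dioxolan-2-yl member, 2.14 Å. Does the C1-N7 distance go along with the barrier? Among the four members, in two of the four pairs that differ in both, the lower barrier in electronic energy above the separated molecules at ωB97M-V/def2-TZVP//B3LYP-D3(BJ)/def2-SVP in the gas phase goes with the shorter C1-N7 distance at the transition state, in the other two with the longer: the two do not go one way together. Next comes the progress of the two forming bonds.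

For this question, the bond orders are of Wiberg's kind, in the IAO basis, at B3LYP-D3(BJ)/def2-SVP. In the calculation, the two forming bonds have made 42% of their change in bond order on average at the transition state of the 4-pyridyl member, and the transition state of the 4-pyridyl member is central. The two forming bonds have made 41% of their change in bond order on average at the transition state of the ethyl member, and the transition state of the ethyl member is central. The two forming bonds have made 42% of their change in bond order on average at the transition state of the cyclopropyl member, and the transition state of the cyclopropyl member is central. The two forming bonds have made 40% of their change in bond order on average at the transition state of the 1,3-dioxolan-2-yl member, and the transition state of the 1,3-dioxolan-2-yl member is early.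

How evenly do the two forming bonds change? In rising order of the synchronicity at the transition state: the 4-pyridyl member, 0.83; the cyclopropyl member, 0.93, and the 1,3-dioxolan-2-yl member, 0.94, and the ethyl member, 0.98, about the same. Setting the two bonds side by side, C1-N7 and C2-C9 are about equally far along at the transition state of the ethyl member.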